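Study notes, one saddle point, several barriers. Start with the reacting atoms in `FC(F)(F)[C:6]1=[C:3](c2ccco2)[C@H:1]2CC[C@@H:2]1[C:4]2=[O:8]`. C4 is the carbonyl carbon, and it forms a one-atom bridge between C1 and C2. C3 sits next to C1 and carries the furan ring. C6 sits next to C2 and carries the trifluoromethyl group. C3 and C6 share the ring double bond, and two methylene carbons form the remaining bridge between C1 and C2.

The whole step as drawn: `FC(F)(F)[C:6]1=[C:3](c2ccco2)[C@H:1]2CC[C@@H:2]1[C:4]2=[O:8]>>[O+:8]#[C-:4].FC(F)(F)[C:6]1=[CH:2]CC[CH:1]=[C:3]1c1ccco1`.

As drawn, from left to right, this step is a cheletropic loss of carbon monoxide from a cyclic ketone to a diene.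

Two bonds break, C1-C4 and C2-C4, and the ring left behind is six-membered. C1-C3 rises to a double bond, C6-C2 rises to a double bond, C4-O8 rises to a triple bond, and C3-C6 drops to a single bond.

How high is the saddle point of this step? How many numbers can that height take, and what changes from one to the next?

The convention comes before any value: unless something else is named, an energy here is an electronic energy at ωB97M-V/def2-TZVP on geometries from B3LYP-D3(BJ)/def2-SVP in the gas phase and a barrier is counted from the reactant at its lowest located minimum. On that footing, the saddle point stands at a 39.6 kcal/mol barrier above the reactant at its lowest located minimum, in electronic energy at ωB97M-V/def2-TZVP//B3LYP-D3(BJ)/def2-SVP in the gas phase.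

Now the kinds of energy, one at a time. Zero-point energy comes in at the next stop, where the calculation has a 37.0 kcal/mol barrier above the reactant at its lowest located minimum, in electronic energy with zero-point energy at ωB97M-V/def2-TZVP//B3LYP-D3(BJ)/def2-SVP in the gas phase. At B3LYP-D3(BJ)/def2-SVP in the gas phase, electronic energy with zero-point energy in place of electronic energy lowers the barrier, counted from the reactant at its lowest located minimum, by 2.6 kcal/mol.

Enthalpy is the next stop, with a 37.4 kcal/mol barrier above the reactant at its lowest located minimum, in enthalpy at ωB97M-V/def2-TZVP//B3LYP-D3(BJ)/def2-SVP in the gas phase. At B3LYP-D3(BJ)/def2-SVP in the gas phase, enthalpy in place of electronic energy lowers the barrier, counted from the reactant at its lowest located minimum, by 2.2 kcal/mol.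

Then free energy, where this step has a 37.2 kcal/mol barrier above the reactant at its lowest located minimum, in free energy (harmonic, 1 atm) at ωB97M-V/def2-TZVP//B3LYP-D3(BJ)/def2-SVP in the gas phase. At B3LYP-D3(BJ)/def2-SVP in the gas phase, free energy (harmonic, 1 atm) in place of electronic energy lowers the barrier, counted from the reactant at its lowest located minimum, by 2.4 kcal/mol.

The low modes get their own treatment, and this saddle point then stands at a 36.9 kcal/mol barrier above the reactant at its lowest located minimum, in free energy (low modes after Grimme, 1 atm) at ωB97M-V/def2-TZVP//B3LYP-D3(BJ)/def2-SVP in the gas phase. At B3LYP-D3(BJ)/def2-SVP in the gas phase, free energy (low modes after Grimme, 1 atm) in place of electronic energy lowers the barrier, counted from the reactant at its lowest located minimum, by 2.7 kcal/mol.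

Last comes the standard state. For a free energy of dissolved species, it is the fixed reference concentration at which every species is taken. With that reference, the harmonic treatment gives a 37.2 kcal/mol barrier above the reactant at its lowest located minimum, in free energy (harmonic, 1 M) at ωB97M-V/def2-TZVP//B3LYP-D3(BJ)/def2-SVP in the gas phase. At B3LYP-D3(BJ)/def2-SVP in the gas phase, free energy (harmonic, 1 M) in place of electronic energy lowers the barrier, counted from the reactant at its lowest located minimum, by 2.4 kcal/mol.

The low-mode treatment gives a 36.9 kcal/mol barrier above the reactant at its lowest located minimum, in free energy (low modes after Grimme, 1 M) at ωB97M-V/def2-TZVP//B3LYP-D3(BJ)/def2-SVP in the gas phase. At B3LYP-D3(BJ)/def2-SVP in the gas phase, free energy (low modes after Grimme, 1 M) in place of electronic energy lowers the barrier, counted from the reactant at its lowest located minimum, by 2.7 kcal/mol.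

Next, the same geometries at other levels. With the saddle point and the minima on both sides kept as optimised at B3LYP-D3(BJ)/def2-SVP, the barrier in electronic energy above the reactant at its lowest located minimum in the gas phase comes to 37.4 kcal/mol at B3LYP-D3(BJ)/def2-SVP, 37.0 kcal/mol at B3LYP/6-31G(d), 36.8 kcal/mol at M06-2X/6-311+G(d,p), 44.8 kcal/mol at ωB97X-D/def2-SVP and 39.6 kcal/mol at ωB97M-V/def2-TZVP.

Each level also has its own shift. Set against B3LYP-D3(BJ)/def2-SVP, B3LYP/6-31G(d)//B3LYP-D3(BJ)/def2-SVP moves the barrier, counted from the reactant at its lowest located minimum, by 0.4 kcal/mol: the two values count as about the same; both barriers are in electronic energy in the gas phase. Set against B3LYP-D3(BJ)/def2-SVP, M06-2X/6-311+G(d,p)//B3LYP-D3(BJ)/def2-SVP moves the barrier, counted from the reactant at its lowest located minimum, by 0.6 kcal/mol: the two values count as about the same; both barriers are in electronic energy in the gas phase.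

The remaining comparison is this one: set against B3LYP-D3(BJ)/def2-SVP, ωB97X-D/def2-SVP//B3LYP-D3(BJ)/def2-SVP raises the barrier, counted from the reactant at its lowest located minimum, by 7.4 kcal/mol; both barriers are in electronic energy in the gas phase.

Where does the step lead?

The path ends with a 7.0 kcal/mol reaction energy between the minima at the two ends of the path, in electronic energy at ωB97M-V/def2-TZVP//B3LYP-D3(BJ)/def2-SVP in the gas phase.

The same path shows a 10.2 kcal/mol reaction energy between the minima at the two ends of the path, in electronic energy at B3LYP-D3(BJ)/def2-SVP in the gas phase.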